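Two new bonds have to be made in `C[CH:1]=[N+:8]=[N-:5].CC(C)[C:6]#[CH:4]>>CC(C)[C:6]1=[CH:4][C@H:1](C)[N:8]=[N:5]1`: C1-C4, which joins the diazo carbon to the alkyne carbon bearing hydrogen, and N5-C6, which joins the terminal nitrogen to the alkyne carbon bearing the isopropyl group. One molecule is diazoethane, a chain of C1, N8 and N5: C1 carries a methyl group and one hydrogen, the central N8 bears the formal positive charge, and the terminal N5 bears the formal negative charge. The other molecule is isopropylacetylene, with a triple bond between C4, which carries one hydrogen, and C6, which carries a carbon with two methyl groups and one hydrogen of its own. At the existing bonds, C1-N8 drops to a single bond and the triple bond C4-C6 drops to a double bond. The product holds a new five-membered ring of C1, C4, C6, N5 and N8, free of formal charges, in which C1 is a saturated stereocentre.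

For this reaction's class there is a card (a summary in numbers, counted over reactions of one class), made from 48 reactions that we computed ourselves; as drawn, each is a 1,3-dipolar cycloaddition of a diazo compound to an alkyne; without exception they pair a diazo compound with a terminal alkyne; where a reaction has more than one path, the card counts the one that bonds the substituted carbon of the alkyne to the nitrogen end of the dipole. From one of the card's reactions to the next the group on the diazo carbon and the group on the triple bond change; nothing else that is drawn differs among them. The level is ωB97M-V/def2-TZVP//B3LYP-D3(BJ)/def2-SVP in the gas phase, the energies are electronic, and a barrier counts from the separated molecules. Half of the card's barriers lie under 15.1 kcal/mol, half over it; the middle eight tenths reach from 11.1 kcal/mol to 18.4 kcal/mol. As an estimate for a member left out, the median of the others has a mean absolute error of 2.2 kcal/mol; for 44% of the members it lies within two kcal/mol. Left out in its turn, this reaction is given 15.2 kcal/mol. Calculated, this reaction's barrier is 14.5 kcal/mol. Of the card's barriers eight in ten fill a range, and this one lies inside it. The estimate is 0.7 kcal/mol too high; this miss is smaller than the card's mean error, 2.2 kcal/mol. At the saddle point, for C1-C4 the card's middle eight tenths run from 2.15 Å to 2.25 Å, the card's estimate is 2.21 Å, the calculated length 2.24 Å; for N5-C6 the card's middle eight tenths run from 2.30 Å to 2.54 Å, the card's estimate is 2.38 Å, the calculated length 2.39 Å.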